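`O=[S@:7]1[CH2:3][CH:9]=[CH:2][C@@H:1](c2ccc(C(F)(F)F)cc2)[O:4]1`

The ring in which the bonds change has six atoms, running from S7 through C3, C9, C2, C1 and O4 back to S7, in the step `O=[S@:7]1[CH2:3][CH:9]=[CH:2][C@@H:1](c2ccc(C(F)(F)F)cc2)[O:4]1>>O=[S:7]=[O:4].FC(F)(F)c1ccc(/[CH:1]=[CH:2]/[CH:9]=[CH2:3])cc1`. The step drawn here, read from left to right, is a retro-hetero-Diels-Alder loss of sulfur dioxide from a sultine to a diene. On the left stands one molecule, the sultine, whose ring holds one sulfur, one oxygen and four carbons. On the right stand two molecules: sulfur dioxide, in which S7 carries O4 and the oxygen that lay outside the ring, and the diene, an open chain of the four carbons in the sequence C1, C2, C9, C3. Two bonds break: C3-S7 breaks at the methylene carbon, and C1-O4 breaks at the carbon bearing the aryl group. The right side has no link between atoms that were unlinked on the left. The new double bonds lie within pairs already joined: C3-C9 rises to a double bond, C2-C1 rises to a double bond, and O4-S7 rises to a double bond, while C9-C2, the double bond of the ring, drops to a single bond. Of the ring carbons, C1 alone carries a substituent, a phenyl ring with a trifluoromethyl group at its para position. The drawing fixes the configuration at two ring atoms, C1 and S7, and neither is a stereocentre on the right. The double bond between C1 and C2 is drawn trans, with the aryl group and C9 on opposite sides. A single level serves throughout, B3LYP-D3(BJ)/def2-SVP in the gas phase, for geometries and harmonic frequencies too; the class is one in which one molecule becomes two; both reaction energies are differences between the separate, relaxed molecules of the two sides, product side less reactant side; 298.15 K, every species an ideal gas at 1 atm. In electronic energy the reaction energy is 10.1 kcal/mol, in free energy -6.1 kcal/mol: this step's correction comes to -16.2 kcal/mol. By itself the entropy term is -14.0 kcal/mol: each of the two products has translation and rotation of its own, where the one reactant had a single share; the remaining -2.2 kcal/mol of the correction comes from zero-point energy and thermal enthalpy. Whatever the class, over 8,144 computed steps in which one molecule becomes two, the largest with 24 non-hydrogen atoms, -15.1 kcal/mol is the median correction, and from -17.1 kcal/mol to -13.3 kcal/mol lie four in five; without a class to go by, the estimate is the electronic reaction energy less 15.1 kcal/mol, give or take 2.0 kcal/mol. That margin comes from the steps counted, most of which lose a small molecule, and does not hold for every class: many steps that split a molecule take off about 18 kcal/mol. The 326 steps counted for this class have their median correction at -16.3 kcal/mol, and four in five of the corrections lie between -17.0 kcal/mol and -15.7 kcal/mol; this step's own correction lies inside that range. To estimate the reaction energy in free energy of a further step of this class, take 16.3 kcal/mol off its electronic reaction energy and allow 0.7 kcal/mol (how far that range reaches from its median); a margin here is on the correction alone, not on the reaction energy's own accuracy. This step by the coarser rule: -5.0 kcal/mol, against -6.1 kcal/mol from the calculation, a gap of 1.1 kcal/mol, inside that rule's margin of 2.0 kcal/mol. The class's rule, worked likewise: 10.1 kcal/mol less 16.3 kcal/mol gives -6.2 kcal/mol, 0.1 kcal/mol from the computed -6.1 kcal/mol, inside the class's margin of 0.7 kcal/mol; here the class's rule comes nearer. Oxidised sulfur needs a larger basis than def2-SVP. On the same geometries the more reliable ωB97M-V/def2-TZVP gives this step an electronic reaction energy of +5.3 kcal/mol.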